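In `N#Cc1cccc([C@@:6]23[CH:1]=[CH:11][C@@H:7]([CH:10]=[CH:2]2)[CH2:8][CH2:4]3)c1>>N#Cc1cccc(-[c:6]2[cH:1][cH:11][cH:7][cH:10][cH:2]2)c1.[CH2:8]=[CH2:4]`, the reacting carbon C6 carries a phenyl ring with a cyano group meta to the point of attachment, and the reacting carbon C7 carries one hydrogen. As drawn, from left to right, this step is a retro-Diels-Alder loss of an alkene from a bicyclooctadiene to an arene. In the reactant `N#Cc1cccc([C@:6]23[CH:2]=[CH:10][C@H:7]([CH:11]=[CH:1]2)[CH2:8][CH2:4]3)c1`, C6 and C7 are the two bridgeheads, linked by three two-carbon bridges. Two of these bridges are alkene units: C1 on C6 is double-bonded to C11 on C7, and C2 on C6 is double-bonded to C10 on C7. Each of these four alkene carbons bears one hydrogen. The third bridge is saturated and consists of two methylene carbons, C4 on C6 and C8 on C7. The atoms C6, C1, C11, C7, C10 and C2 make up a six-membered ring with two drawn double bonds, and the methylene bridge spans this ring from C6 to C7. Two bonds break, C6-C4 and C7-C8, each joining a bridgehead to a methylene carbon. C8-C4, single as drawn in the reactant, rises to a double bond, and these two carbons depart as ethene, `C=C`. The six-membered ring becomes a benzene ring: C6-C1, C6-C2, C11-C7 and C7-C10, drawn single in the reactant, and C1-C11 and C10-C2, drawn double there, are all ring bonds of the arene in the product. That product is the biaryl `N#Cc1cccc(-[c:6]2[cH:1][cH:11][cH:7][cH:10][cH:2]2)c1`, in which C6 is the ring carbon bonded to the cyano-bearing ring.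

All barriers rest on electronic energies from B3LYP-D3(BJ)/def2-SVP; no structure was relaxed in a solvent model: each such model acts on the gas-phase geometries as they are; a barrier is counted from the reactant at its lowest located minimum. From the gas phase to a conductor-like polarizable continuum model of toluene this step's barrier goes from 26.7 kcal/mol to 26.3 kcal/mol; the shift with the change of medium is -0.4 kcal/mol. Across the 158 steps counted in this class, this change of medium moves the barrier by -0.4 kcal/mol in the median; -0.6 kcal/mol to -0.1 kcal/mol covers eight of ten steps; this step belongs to those counted and lies within that span. For a further step that belongs to this class, the class's rule gives that step's barrier in the conductor-like model of toluene as the one in the gas phase less 0.4 kcal/mol; the margin on that is 0.3 kcal/mol (so far does the span reach from its median); such a margin leaves the continuum model's own error aside; the margin of this class is larger than half of its median shift (0.3 kcal/mol against 0.4 kcal/mol): in eight of ten counted steps the barrier shifts the same way, by -0.6 kcal/mol at one end and -0.1 kcal/mol at the other. For the step at hand, 26.7 kcal/mol less 0.4 kcal/mol gives 26.3 kcal/mol, the very value computed in the conductor-like model of toluene, to the tenth; with nothing taken off the gap would be 0.4 kcal/mol. This step's gas-phase barrier is better taken from ωB97M-V/def2-TZVP, which on the same geometries gives 34.1 kcal/mol.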